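`C[SiH2:5][CH2:2]/[CH:3]=[CH:9]/c1ccc(F)cc1>>C[SiH2:5][C@H:9](c1ccc(F)cc1)[CH:3]=[CH2:2]`

`C[SiH2:5][CH2:2]/[CH:3]=[CH:9]/[N+](=O)[O-]>>C[SiH2:5][C@@H:9]([N+](=O)[O-])[CH:3]=[CH2:2]`

The two reactions shown share their class: either one, taken from left to right as drawn, is a 1,3-silyl shift of an allylsilane.

One group separates these two reactions: the 4-fluorophenyl member has a 4-fluorophenyl ring on C9, and the nitro member has a nitro group on that same carbon. The left-hand side of each reaction is an allylsilane. Its methylsilyl group is bonded through silicon, Si5, to the methylene carbon C2. C2 is joined to C3, and C3 is double-bonded to C9, the alkene end three bonds away from Si5. The right-hand side of each reaction is an isomer of the left. Here C9 is a stereocentre carrying Si5, one hydrogen, the varied group and C3, and C3 and C2 make up a vinyl group with C2 as its terminal methylene. Both reactions make the same bond changes as drawn. The right-hand side has a new Si5-C9 bond, and the Si5-C2 bond is lost. C3-C9 drops to a single bond, and C2-C3 rises to a double bond. The varied group stands directly on C9 on both sides, an atom whose bonds change: on the left it is on an alkene carbon, and on the right it is on the carbon that holds silicon.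

At neither level is a structure relaxed again: reactants and products stand as optimised at B3LYP-D3(BJ)/def2-SVP; a difference of 1.0 kcal/mol or less is too close to call; above that, the lower reaction energy is the more negative or less positive one; both reaction energies are defined alike: the difference between the reactant and the product, each at its lowest located minimum, with the left-hand side subtracted; neither the kind of energy nor the medium changes: each number is an electronic reaction energy in the gas phase.

The reaction energies at M06-2X/def2-TZVP are 4.9 kcal/mol (the 4-fluorophenyl member) and 2.1 kcal/mol (the nitro member); the two differ by 2.8 kcal/mol, with the nitro member the lower.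

At ωB97M-V/def2-TZVP the reaction energy of the 4-fluorophenyl member is 4.2 kcal/mol and that of the nitro member 2.3 kcal/mol: the nitro member is lower in reaction energy by 1.9 kcal/mol.

Run the nitro member's reaction forwards and the 4-fluorophenyl member's backwards, on paper: the energy of that exchange is the nitro member's reaction energy less the 4-fluorophenyl member's.

On going from M06-2X/def2-TZVP to ωB97M-V/def2-TZVP the reaction energy of the 4-fluorophenyl member shifts by -0.7 kcal/mol, the one of the nitro member by +0.2 kcal/mol; with its sign, the difference is -2.8 kcal/mol before and -1.9 kcal/mol after the change, 0.9 kcal/mol apart.

In this class, where 245 pairs of 186 reactions are counted, by size, reaction energies shift by 0.5 kcal/mol in the median and differences change by 0.2 kcal/mol; eight in ten differences change by no more than 0.6 kcal/mol; a lower member is named at M06-2X/def2-TZVP in 123 pairs; at ωB97M-V/def2-TZVP that member stays lower in 99, gives way in none, and the call is too close in 24; this pair was itself counted.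

If a further pair from the class is to be judged, estimate the difference at ωB97M-V/def2-TZVP by the one at M06-2X/def2-TZVP; eight times out of ten the two lie within 0.6 kcal/mol; the lower member stays the lower in 99 of 123 pairs that can be ranked; single reaction energies are shifted at least twice as much, 0.5 kcal/mol against 0.2 kcal/mol in the median; the counts compare one setting with the other and give no verdict on either level.

Carried over unchanged, this pair's difference would be off by 0.9 kcal/mol, outside the 0.6 kcal/mol allowed; and the nitro member keeps the lower reaction energy from M06-2X/def2-TZVP to ωB97M-V/def2-TZVP.

How often such an estimate holds was counted on some computed cases of the class; for further cases it may hold less often.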